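`C[c:7]1[n:8][n:5][cH:1][n:9][n:3]1.[CH:4]#[CH:6]>>C[C@@:7]12[N:8]=[N:5][C@@H:1]([N:9]=[N:3]1)[CH:6]=[CH:4]2`

`C[c:7]1[n:8][n:5][cH:1][n:9][n:3]1.COB(OC)[C:6]#[CH:4]>>COB(OC)[C:6]1=[CH:4][C@:7]2(C)[N:8]=[N:5][C@H:1]1[N:9]=[N:3]2`

One class holds both reactions shown: taken from left to right as drawn, either one is a Diels-Alder reaction of an azine with an alkyne.

The single change between the two structures lies on C6 of the alkyne: the hydrogen member carries a hydrogen atom there, the dimethoxyboryl member a dimethoxyboryl group, with boron bonded directly to C6. On the left-hand side of each reaction stand two molecules: a six-membered ring of C7, N8, N5, C1, N9 and N3, with a methyl group on C7 and a hydrogen atom on C1, and the alkyne, whose carbon C4 bears hydrogen. On the right-hand side stands one bicyclic molecule, in which the bridgeheads C7 and C1 are linked by three two-atom bridges: N8-N5, N3-N9 and C4-C6. Two bonds form, C7-C4 and C1-C6. No bond between these atoms is gone. C4-C6 drops from a triple to a double bond. C7-N3, C7-N8, N5-C1 and N9-C1 each drop to a single bond, and N3-N9 and N8-N5 each rise to a double bond. The changed group sits directly on an atom whose bonds change: on the alkyne carbon C6 on the left-hand side, and on the right-hand side on that same carbon, doubly bonded to C4 and singly bonded to C1.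

What is compared throughout is the electronic reaction energy in the gas phase; lower means further towards the negative; at 1.0 kcal/mol or less apart, two reaction energies are too close to call; either member's reaction energy is a difference between the separate, relaxed molecules of the two sides: right-hand side less left-hand side; the four numbers rest on the structures optimised at B3LYP-D3(BJ)/def2-SVP.

At B3LYP-D3(BJ)/def2-SVP the hydrogen member shows a reaction energy of -41.8 kcal/mol, the dimethoxyboryl member one of -37.5 kcal/mol: the hydrogen member is lower in reaction energy by 4.3 kcal/mol.

The hydrogen member has a reaction energy of -40.6 kcal/mol at ωB97M-V/def2-TZVP, the dimethoxyboryl member one of -36.0 kcal/mol; the two differ by 4.6 kcal/mol, with the hydrogen member the lower.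

Run the dimethoxyboryl member's reaction forwards and the hydrogen member's backwards, on paper: the energy of that exchange is the dimethoxyboryl member's reaction energy less the hydrogen member's.

Putting ωB97M-V/def2-TZVP in place of B3LYP-D3(BJ)/def2-SVP shifts the hydrogen member's reaction energy by +1.2 kcal/mol and the dimethoxyboryl member's by +1.5 kcal/mol: the difference goes from +4.3 kcal/mol to +4.6 kcal/mol, a change of 0.3 kcal/mol.

The count for this class covers 100 pairs built from 84 reactions: one reaction energy shifts by 1.0 kcal/mol and a pair's difference by 0.9 kcal/mol (median sizes); in eight pairs out of ten the difference changes by 1.2 kcal/mol at most; a lower member is named at B3LYP-D3(BJ)/def2-SVP in 82 pairs; at ωB97M-V/def2-TZVP that member stays lower in 71, gives way in none, and the call is too close in 11; this pair was itself counted for the class.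

For one more pair from the class, carry the difference at B3LYP-D3(BJ)/def2-SVP over unchanged; eight times out of ten the difference at ωB97M-V/def2-TZVP lies within 1.2 kcal/mol of that; the lower member stays the lower in 71 of 82 pairs that can be ranked; a difference changes by 0.9 kcal/mol in the median, a reaction energy on its own shifts by 1.0 kcal/mol: more, though not twice as much; whether either level is right in itself, these counts do not say.

Held against that rule, this pair's difference changes by 0.3 kcal/mol, within the rule's 1.2 kcal/mol; and the hydrogen member keeps the lower reaction energy from B3LYP-D3(BJ)/def2-SVP to ωB97M-V/def2-TZVP.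

How often such an estimate holds was counted on some computed cases of the class; for further cases it may hold less often.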